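For the step `COC[C:9]([N-:2][N+:8]#[C:7]C)=[C:5](C)[CH3:4]>>COC/[C:9](=[N:2]/[N:8]=[CH:7]/C)[C:5](C)=[CH2:4]`, which bonds change, and how far and which way is its reaction energy corrected between two kinds of energy?

The bond H4-C7 has to be made and the bond H4-C4 has to be broken. As drawn, from left to right, this step is a [1,6] shift of hydrogen from a methyl group, cis to the dipole on the far carbon of the vinyl group, to the nitrile carbon of an N-vinyl nitrile imine, giving an azine. This shift is one of two rival steps of this nitrile imine, and this calculation does not show it to beat the other, ring closure to a 4H-pyrazole.

The reactant `C[C:7]#[N+:8][N-:2][C:9](COC)=[C:5](C)[CH3:4]` is one open-chain molecule with separated formal charges, plus on N8 and minus on N2. C7 is the nitrile carbon, drawn with a triple bond to N8, and it carries a methyl group. C4 is one of the two methyl carbons on C5, and H4 is one of its three hydrogens. The vinyl double bond is C5-C9, and C9 bears N2 and the methoxymethyl group.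

The product `[CH2:4]=[C:5](C)/[C:9](COC)=[N:2]\[N:8]=[CH:7]\C` is one open-chain molecule, the azine, and N8 and N2 carry no formal charge in it. With H4 attached, C7 holds one hydrogen beside its methyl group, and N8-C7 is drawn as a double bond. C4 keeps two hydrogens and is now a methylene end. C4-C5 rises to a double bond and C5-C9 drops to a single bond. C9-N2 rises to a double bond.

For both reaction energies the reactant side's energy is taken off the product side's: a difference between the reactant and the product, each at its lowest located minimum; the geometries, the harmonic frequencies and the energies all come from one level, B3LYP-D3(BJ)/def2-SVP in the gas phase; throughout this class one molecule becomes another. The correction of this step is +0.7 kcal/mol: its reaction energy is -19.0 kcal/mol in electronic energy and -18.3 kcal/mol with zero-point energy. With the count of molecules unchanged no vibration is won from free motion or lost to it; each vibration holds zero-point energy even at absolute zero, and the correction comes from how stiff the vibrations are on either side. Over 17,607 computed steps of every class in which one molecule becomes another (up to 26 non-hydrogen atoms), 0.0 kcal/mol is the median correction, and from -0.9 kcal/mol to +1.9 kcal/mol lie four in five; so the rule by the count of molecules reads, for a step of no known class: its electronic reaction energy unchanged, with 1.9 kcal/mol as the margin. The 99 steps counted for this class have their median correction at +0.7 kcal/mol, and four in five of the corrections lie between +0.3 kcal/mol and +1.0 kcal/mol; the step told here stands inside that range. Knowing the class sharpens the estimate: add 0.7 kcal/mol to the electronic reaction energy of a further step to reach the one with zero-point energy, margin 0.4 kcal/mol, that range's farthest reach from its median, which covers at least four in five of the counted steps; what the margin covers is the correction's spread, not the error of a reaction energy; this class's margin exceeds half of its median correction (0.4 kcal/mol against 0.7 kcal/mol): four in five counted steps are corrected the same way, by anything from +0.3 kcal/mol to +1.0 kcal/mol, so the class's rule gives the sign rather than the amount. Worked on this step, the rule by the count of molecules keeps -19.0 kcal/mol; the calculation has -18.3 kcal/mol; the two lie 0.7 kcal/mol apart, inside the count's margin of 1.9 kcal/mol. The class's rule on this step: -19.0 kcal/mol plus 0.7 kcal/mol gives -18.3 kcal/mol, which is the computed value to the tenth; here the class's rule comes nearer.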